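In `CC(=O)[CH:7]=[N+:8]=[N-:9]` the carbon C7 bears one hydrogen and an acetyl group, and it is joined to N8, which carries the formal positive charge; the terminal N9 carries the formal negative charge. In `CC/[CH:4]=[CH:1]/C` the double bond C4-C1 has an ethyl group on C4 and a methyl group on C1, placed trans to each other. The product `CC[C@H:4]1[C@@H:7](C(C)=O)[N:8]=[N:9][C@@H:1]1C` is a ring of five atoms as drawn, made of C4, C7, N8, N9 and C1. Reading the two sides against each other gives the bookkeeping of the step. Two bonds form: C7-C4 is a new bond between the carbon next to the acetyl group and the ethyl-bearing carbon, and N9-C1 is a new bond between the terminal nitrogen and the methyl-bearing carbon. C4-C1 drops to a single bond, and C7-N8 drops to a single bond as well. N8 and N9 stay joined, drawn with a double bond in the product, and both formal charges are gone. At the saddle point the reacting atoms form a ring of five atoms, with the acetyl carbonyl group in the s-trans arrangement relative to the reacting C7-N8 double bond. The saddle point and the minima on both sides were optimised at B3LYP-D3(BJ)/def2-SVP in the gas phase; every other level enters as a single point on those structures.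

Two questions are open. How high is the barrier at the level of the geometry, and what does each of the other levels give for it? By how much does each of them differ from the geometry's own level? For the energies a convention is needed: what follows is electronic energy at B3LYP-D3(BJ)/def2-SVP in the gas phase wherever nothing else is named, with each barrier counted from the separated molecules. For the barrier, keeping the structures of the saddle point and of the minima on both sides as B3LYP-D3(BJ)/def2-SVP gave them, the barrier in electronic energy above the separated molecules in the gas phase is 16.4 kcal/mol at B3LYP-D3(BJ)/def2-SVP, 19.6 kcal/mol at B3LYP-D3(BJ)/def2-TZVP, 22.5 kcal/mol at M06-2X/def2-TZVP, 18.5 kcal/mol at PBE0-D3(BJ)/def2-TZVP and 20.6 kcal/mol at ωB97M-V/def2-TZVP.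

The energy of the ring closure as a whole is a separate matter. The geometry's own level yields a reaction energy in electronic energy between the separate, relaxed molecules of the two sides at B3LYP-D3(BJ)/def2-SVP in the gas phase that comes to -25.3 kcal/mol. With the triple-zeta basis set next comes a reaction energy in electronic energy between the separate, relaxed molecules of the two sides at B3LYP-D3(BJ)/def2-TZVP//B3LYP-D3(BJ)/def2-SVP in the gas phase that comes to -19.7 kcal/mol. The third level has a reaction energy in electronic energy between the separate, relaxed molecules of the two sides at M06-2X/def2-TZVP//B3LYP-D3(BJ)/def2-SVP in the gas phase that comes to -26.9 kcal/mol. The fourth has a reaction energy in electronic energy between the separate, relaxed molecules of the two sides at PBE0-D3(BJ)/def2-TZVP//B3LYP-D3(BJ)/def2-SVP in the gas phase that comes to -29.1 kcal/mol. The fifth has a reaction energy in electronic energy between the separate, relaxed molecules of the two sides at ωB97M-V/def2-TZVP//B3LYP-D3(BJ)/def2-SVP in the gas phase that comes to -31.3 kcal/mol.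

There remain the shifts of the barrier, taken in the same order of levels. To begin, going from B3LYP-D3(BJ)/def2-SVP to B3LYP-D3(BJ)/def2-TZVP//B3LYP-D3(BJ)/def2-SVP, in electronic energy in the gas phase, raises the barrier, counted from the separated molecules, by 3.2 kcal/mol. Next, going from B3LYP-D3(BJ)/def2-SVP to M06-2X/def2-TZVP//B3LYP-D3(BJ)/def2-SVP, in electronic energy in the gas phase, raises the barrier, counted from the separated molecules, by 6.1 kcal/mol. Then, going from B3LYP-D3(BJ)/def2-SVP to PBE0-D3(BJ)/def2-TZVP//B3LYP-D3(BJ)/def2-SVP, in electronic energy in the gas phase, raises the barrier, counted from the separated molecules, by 2.1 kcal/mol. Finally, going from B3LYP-D3(BJ)/def2-SVP to ωB97M-V/def2-TZVP//B3LYP-D3(BJ)/def2-SVP, in electronic energy in the gas phase, raises the barrier, counted from the separated molecules, by 4.2 kcal/mol.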